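We put the reaction on the whiteboard as drawn: `C[C@H:2]1[NH:4][C:5](=[O:8])[C@H:7]1[CH3:6]>>C[CH-:2][NH:4][C:5]([OH:8])=[CH:7][CH2+:6]`. Of the carbon-hydrogen bond of the methyl group next to the carbonyl carbon's neighbour, the new oxygen-hydrogen bond at the carbonyl group, and the ring bond between the two methyl-bearing carbons, which bond has come furthest at the transition state?

We see a four-membered lactam ring with a methyl group on each of its two saturated carbons, and an open chain on the other side of the arrow. O8-H6 forms, C6-H6 breaks, C2-C7 breaks.

In the order reactant end of the path, transition state, product end, the bonds that change have these Wiberg orders (IAO basis, at B3LYP-D3(BJ)/def2-SVP): O8-H6 0.00, 0.69, 0.84; C6-H6 0.96, 0.12, 0.01; C2-C7 0.96, 0.55, 0.02; C7-C6 1.02, 1.37, 1.72; C5-O8 1.76, 1.28, 1.02; C5-C7 0.91, 1.01, 1.22; C2-N4 0.97, 0.96, 1.35.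

We look at the methyl hydrogen and at the ring bond opposite the amide bond, and among the bonds that form or break the one furthest along at the transition state is C6-H6, which breaks, at 88% of its change in bond order; the one least far along is C2-C7, which breaks, at 44%. In the mode that belongs to the single imaginary frequency of 452i cm-1 at the transition state, C6-H6 has the largest share of the stretching of the three forming and breaking bonds: 55%.

In e, and once more in the order reactant end of the path, transition state, product end, the named atoms bear these IAO charges, at B3LYP-D3(BJ)/def2-SVP: C6 -0.38, -0.60, -0.37; H6 0.15, 0.36, 0.35; O8 -0.46, -0.40, -0.50; C5 0.43, 0.43, 0.17; C7 -0.16, -0.14, -0.18; C2 0.02, -0.14, -0.17; N4 -0.36, -0.24, -0.13.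

C6 is the methyl carbon that hangs on ring carbon C7, and it is drawn as a cationic methylene end in the open chain; of the three places it is at the transition state that C6 is most negative: by 0.22 e against the reactant end of the path, by 0.23 e against the product end. H6 is the hydrogen that we draw on that methyl group at the start and on the carbonyl oxygen O8, as a hydroxyl group, at the end; on the way to the transition state H6 has become more positive by 0.21 e: the largest such shift among the named atoms.

Added up over the changing bonds that end at one atom, the Wiberg orders at the reactant end of the path, at the transition state and at the product end come to: C6 (C6-H6 and C7-C6): 1.98, 1.49, 1.73, lowest at the transition state; H6 (O8-H6 and C6-H6): 0.96, 0.81, 0.85, at the transition state neither lowest nor highest by as much as 0.10. Where a labelled atom with two or more changing bonds is more negative at the transition state than at either end of the path, the sum of these bonds' orders is lowest at the transition state, by 0.10 or more against both ends, in 95 of every 100 such atoms in the steps computed for this set as this one was, neither lowest nor highest by that much in 5, and highest in 0; C6 belongs to the 95 with the lowest sum at the transition state.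

For this passage of H6 with the opening of the lactam ring, the calculation gives a barrier in electronic energy above the minimum at the reactant end of the path at ωB97M-V/def2-TZVP//B3LYP-D3(BJ)/def2-SVP in the gas phase that comes to 87.1 kcal/mol.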